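`CC(=O)N(C)[C:5]1=[CH:2][C:8](=[O:4])[C:7](=[O:1])[O:10]1>>CC(=O)N(C)[C:5]([CH:2]=[C:8]=[O:4])=[O:10].[C-:7]#[O+:1]`

`CCC(=O)[C:5]1=[CH:2][C:8](=O)[C:7](=[O:1])[O:10]1>>CCC(=O)[C:5]([CH:2]=[C:8]=O)=[O:10].[C-:7]#[O+:1]`

The two reactions drawn here belong to one class: read from left to right, each is a loss of carbon monoxide from a furan-2,3-dione to an alpha-oxoketene.

The reacting core is the same in the acetyl(methyl)amino member and the propanoyl member. Each reactant is a five-membered ring of four carbons and one oxygen, with two adjacent carbonyl groups and one ring double bond. The ring oxygen O10 joins C5 to the carbonyl carbon C7, which bears O1. C7 is bonded to the carbonyl carbon C8, which bears O4; C8 is bonded to C2, and C2 is double-bonded to C5. Two bonds break, O10-C7 and C7-C8, and no new bond forms. C7 departs with O1 as carbon monoxide, the product common to both reactions. The other product is an open chain in which O10-C5 rises to a double bond, C2-C5 drops to a single bond and C8-C2 rises to a double bond; in the carbon monoxide, C7-O1 rises to a triple bond. The one group that is changed stands on C5, the atom next to O10 and thus next to the breaking O10-C7 bond. In the acetyl(methyl)amino member, C5 carries a nitrogen bearing a methyl group and an acetyl group. In the propanoyl member, C5 carries the carbonyl carbon of a propanoyl group. Each group stays on C5 in the open-chain product.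

The geometries come from B3LYP-D3(BJ)/def2-SVP for both levels; all barriers here are electronic energies in the gas phase; either member's barrier starts from the reactant at its lowest located minimum; no lower barrier is named where the two lie within 1.0 kcal/mol. The acetyl(methyl)amino member comes to a barrier of 24.1 kcal/mol at M06-2X/def2-TZVP, the propanoyl member to one of 25.6 kcal/mol: the two lie 1.5 kcal/mol apart, and the acetyl(methyl)amino member has the lower barrier. At ωB97M-V/def2-TZVP, the acetyl(methyl)amino member has a barrier of 22.9 kcal/mol and the propanoyl member one of 25.1 kcal/mol; the acetyl(methyl)amino member's is the lower by 2.2 kcal/mol. The acetyl(methyl)amino member's barrier moves by -1.2 kcal/mol from M06-2X/def2-TZVP to ωB97M-V/def2-TZVP, the propanoyl member's by -0.5 kcal/mol; the gap, the propanoyl member's barrier less the acetyl(methyl)amino member's, goes from +1.5 kcal/mol to +2.2 kcal/mol: a move of 0.7 kcal/mol. Among 345 counted pairs that 238 reactions of the class form, by size, the median move is 1.2 kcal/mol for a barrier and 0.2 kcal/mol for a gap, and eight gaps of ten move by 0.6 kcal/mol or less; counted over the 196 pairs whose gap is called at M06-2X/def2-TZVP: the same order at ωB97M-V/def2-TZVP in 186, the other order in none, too close to call in 10; this pair is among those counted. If a further pair of this class is in question, carry the gap over from M06-2X/def2-TZVP to ωB97M-V/def2-TZVP unchanged and allow 0.6 kcal/mol, which covers eight cases of ten; the barriers themselves move at least twice as far: 1.2 kcal/mol in the median against 0.2 kcal/mol; these numbers leave aside how near either level comes to the truth. The gap of this pair moves by 0.7 kcal/mol, which lies beyond the 0.6 kcal/mol that covers eight cases of ten; and the order stands: the lower barrier is the acetyl(methyl)amino member's at M06-2X/def2-TZVP and at ωB97M-V/def2-TZVP.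

How often such an estimate holds was counted on some computed cases of the class; for further cases it may hold less often.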